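`C1CC12[CH:2]=[CH:3][CH:5]=[CH:8]2.N#C[CH:6]=[CH2:7]`

How much does the barrier of this cycloaddition move when the group on the partner changes, and what else changes from member to member?

Start with the ring of six atoms in which the bonds change at the transition state: C2, C3, C5 and C8 from the diene, C6 and C7 from its partner. The cyano member can stand for all four here: `C1CC12[CH:2]=[CH:3][CH:5]=[CH:8]2.N#C[CH:6]=[CH2:7]>>N#C[C@@H:6]1[C@@H:8]2C3(CC3)[C@@H:2]([CH:3]=[CH:5]2)[CH2:7]1`. Walk round that ring. Two new bonds form, C2-C7 and C8-C6. C3-C5 rises to a double bond. C2-C3, C5-C8 and C7-C6 each drop to a single bond.

The diene, `[CH:3]1=[CH:2]C2([CH:8]=[CH:5]1)CC2`, is the same in all four members: a five-membered ring with two double bonds, carrying a three-membered ring at its one saturated carbon. That carbon stands between C2 and C8, the two diene atoms that take up new bonds. The three-membered ring stays intact in the drawn product.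

What differs is the partner. The cyano member uses `[CH2:7]=[CH:6]C#N`, the formyl member `[CH2:7]=[CH:6]C=O`, the methoxycarbonyl member `[CH2:7]=[CH:6]C(=O)OC` and the nitro member `[CH2:7]=[CH:6][N+](=O)[O-]`. In each of them C7 is a bare methylene end, and the group stands directly on C6, one bond outside the ring of reacting atoms.

As drawn, the members fall into two groups by the atom bonded to C6. In the cyano, formyl and methoxycarbonyl members that atom is carbon. In the nitro member it is nitrogen, with a formal positive charge on it and a formal negative charge on one oxygen. Among the three carbon cases, the formyl and methoxycarbonyl groups carry a carbon-oxygen double bond, the methoxycarbonyl group has a second oxygen with a methyl group on it, and the cyano group carries a carbon-nitrogen triple bond.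

That leaves three things open. How high is the barrier for each member? Which other quantity changes from one member to the next? And how long is each of the two new bonds at the transition state?

Take the energies now, and fix their meaning: unless something else is named, an energy here is an electronic energy at ωB97M-V/def2-TZVP on geometries from B3LYP-D3(BJ)/def2-SVP in the gas phase, and a barrier is counted from the separated molecules. The members are compared by their exo transition states, and the endo ones are left out. Set side by side, the barrier in electronic energy above the separated molecules at ωB97M-V/def2-TZVP//B3LYP-D3(BJ)/def2-SVP in the gas phase for the cyano member, 14.9 kcal/mol, and that for the formyl member, 15.7 kcal/mol, are about the same. Pairing the remaining two, the barrier in electronic energy above the separated molecules at ωB97M-V/def2-TZVP//B3LYP-D3(BJ)/def2-SVP in the gas phase for the nitro member, 13.9 kcal/mol, is lower than that for the methoxycarbonyl member, 15.9 kcal/mol. The four cover a range of 2.0 kcal/mol between the lowest and the highest value of the barrier in electronic energy above the separated molecules at ωB97M-V/def2-TZVP//B3LYP-D3(BJ)/def2-SVP in the gas phase in the series.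

Now one other quantity at a time, beginning with the energy between the two sides of the reaction. In rising order of the reaction energy in electronic energy between the separate, relaxed molecules of the two sides at ωB97M-V/def2-TZVP//B3LYP-D3(BJ)/def2-SVP in the gas phase: the nitro member, -31.2 kcal/mol; the cyano member, -29.0 kcal/mol; the methoxycarbonyl member, -27.3 kcal/mol; the formyl member, -25.8 kcal/mol.

Next comes the transition state itself. Bonds and charges are read with one convention: the charges are IAO charges and the bond orders are of Wiberg's kind, in the IAO basis, at B3LYP-D3(BJ)/def2-SVP. Where on the path does the saddle point stand? The transition state is early in all four members.

Which of the two new bonds has come further? Start at C7, the methylene end. In rising order of the length of C2-C7 at the transition state: the formyl member, 2.02 Å; the cyano member, 2.06 Å, and the nitro member, 2.06 Å, and the methoxycarbonyl member, 2.07 Å, about the same. Then cross to C6, the carbon that bears the group. In rising order of the length of C8-C6 at the transition state: the cyano member, 2.38 Å, and the methoxycarbonyl member, 2.38 Å, and the nitro member, 2.38 Å, about the same; the formyl member, 2.50 Å. Take one member from each of the two groups as drawn: at the transition state of the formyl member, C2-C7 is further along than C8-C6, and at the transition state of the nitro member, C2-C7 is further along than C8-C6.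

The charges on the partner's two reacting carbons remain. What does C6 carry at the transition state? In rising order of the charge on C6 at the transition state: the cyano member, -0.21 e, and the formyl member, -0.21 e, and the methoxycarbonyl member, -0.21 e, about the same; the nitro member, -0.14 e. And what of C7 in those same two members? The optimised structures have C7 with a charge of -0.24 e at the transition state of the formyl member and C7 with a charge of -0.27 e at the transition state of the nitro member.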